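Let us start with what the drawing gives us. The reactant is `CC(=O)OC(N)C=O`, with labels `C[C:8](O[CH:7](N)[CH:1]=O)=[O:9]`. C7 is the busy carbon: it carries an amino group, the formyl carbon C1, a hydrogen and the ester oxygen. That ester oxygen leads on to C8, the acetyl carbon, which holds a methyl group and the carbonyl oxygen O9. The product is `C[C:8]1([O:9][CH:1]=O)O[CH:7]1N`. There C7, C8 and the former ester oxygen make a three-membered ring, and the formyl group now hangs on O9.

So we can list the changes. C7-C8 forms, and with it the small ring closes. C1-O9 forms. C7-C1 breaks. C8-O9 drops to a single bond. The reacting atoms C7, C8, O9 and C1 form a ring of four atoms at the transition state. Nothing leaves the molecule and nothing enters.

What would one expect from the structures alone? The forecaster reasoned that the amino group should support positive character on C7, so that C7-C1 could start to stretch at the outset. It reasoned that O9 would then catch the formyl carbon. Ring closure through C7-C8 was expected only once the formyl group had largely left C7. The forecaster pictured a path in two stages through one transition state, cleavage with capture and then closure. It judged that the small-ring product should be unattractive next to the ester and the aldehyde, so the transition state should be late. The forecaster thought that cutting a carbon-carbon bond with only the amino group to help should be costly, and it named a barrier on that reasoning.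

Now we walk the path. Two conventions go on the board before any number. For the energies, unless something else is named, an energy here is an electronic energy at B3LYP-D3(BJ)/def2-SVP in the gas phase, and a barrier is counted from the minimum at the reactant end of the path. For the bonds, by bond order is meant the Wiberg bond order in the IAO basis.

We stop in the middle of the stretch and look at all three contacts around the four-atom ring: at 51% of the stretch of the path in which the bonds change the electronic energy at B3LYP-D3(BJ)/def2-SVP in the gas phase is 65.3 kcal/mol above the minimum at the reactant end of the path, with C7-C8 at 2.17 Å (bond order 0.05), C1-O9 at 1.56 Å (0.61), C7-C1 at 2.05 Å (0.57). The thing to watch next is the distance between C7 and C8, the bond that has to close the small ring.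

Where is the top? The calculation places the transition state lies at 68% of the stretch of the path in which the bonds change. On its position, the blind forecast that the transition state would be late holds: judged by how far the bond changes have come, the transition state is late. For the height we get a 79.7 kcal/mol barrier in electronic energy above the minimum at the reactant end of the path at B3LYP-D3(BJ)/def2-SVP in the gas phase. A single-point energy on the same geometry yields an 81.1 kcal/mol barrier in electronic energy above the minimum at the reactant end of the path at ωB97M-V/def2-TZVP//B3LYP-D3(BJ)/def2-SVP in the gas phase. As to the height, the blind forecast of 52.0 kcal/mol for the barrier in electronic energy above the minimum at the reactant end of the path at B3LYP-D3(BJ)/def2-SVP in the gas phase came out 27.7 kcal/mol too low.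

Next we go to the product end and look at the same three contacts once again: at 98% of the stretch of the path in which the bonds change the electronic energy at B3LYP-D3(BJ)/def2-SVP in the gas phase is 56.0 kcal/mol above the minimum at the reactant end of the path, with C7-C8 at 1.62 Å (bond order 0.89), C1-O9 at 1.37 Å (0.97), C7-C1 at 2.53 Å (0.02).

Do the bonds change one after the other? For the two forming bonds the answer is clear: along the path C1-O9 changes before C7-C8. The breaking bond against the ring closure is a separate matter, and the blind forecast that C7-C1 would change before C7-C8 along the path has the numbers leaning its way: they put C7-C1 ahead, though not by enough on every measure for a firm call. That leaves the number of stages. The forecast that the path would run in two stages does not hold: the path has a single stage.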